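Take the ring of six reacting atoms at the saddle point of this reaction, `CO[C:2]1=[CH:3]C[CH:8]=[CH:1]1.FC[CH:9]=[O:7]>>CO[C:2]1=[CH:1][C@H:8]2C[C@@H:3]1[C@@H:9](CF)[O:7]2`: C3, C2, C1, C8, O7 and C9. The calculation finds this transition state to be endo.

As drawn, from left to right, this step is a hetero-Diels-Alder reaction of a diene with a heterodienophile.

Now read the drawing with me. What has to change? C3-C9 forms, and C8-O7 forms. C9-O7 drops to a single bond. C3-C2 and C1-C8 each drop to a single bond, while C2-C1 rises to a double bond. The methoxy group stays on C2, and the fluoromethyl group stays on C9.

Where was this saddle point found? The saddle point and the minima on both sides were optimised at B3LYP-D3(BJ)/def2-SVP, and every other level you meet today is a single point on those geometries. That leaves two open questions for you. How high is the barrier, and how far does the number differ from level to level?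

One convention for what comes: unless something else is named, an energy here is an electronic energy at B3LYP-D3(BJ)/def2-SVP in the gas phase and a barrier is counted from the separated molecules. The level of the geometry yields a 6.8 kcal/mol barrier above the separated molecules, in electronic energy at B3LYP-D3(BJ)/def2-SVP in the gas phase. Beside it stands a reaction energy of -15.4 kcal/mol between the separate, relaxed molecules of the two sides, in electronic energy at B3LYP-D3(BJ)/def2-SVP in the gas phase.

What about a different basis set with the same functional? Take B3LYP-D3(BJ)/6-31G(d). Here you find a 5.7 kcal/mol barrier above the separated molecules, in electronic energy at B3LYP-D3(BJ)/6-31G(d)//B3LYP-D3(BJ)/def2-SVP in the gas phase. For the two sides of the step you have a reaction energy of -16.0 kcal/mol between the separate, relaxed molecules of the two sides, in electronic energy at B3LYP-D3(BJ)/6-31G(d)//B3LYP-D3(BJ)/def2-SVP in the gas phase. In electronic energy in the gas phase, the change from B3LYP-D3(BJ)/def2-SVP to B3LYP-D3(BJ)/6-31G(d)//B3LYP-D3(BJ)/def2-SVP lowers the barrier, counted from the separated molecules, by 1.1 kcal/mol.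

Now turn to M06-2X/6-31G(d). The calculation has an 8.5 kcal/mol barrier above the separated molecules, in electronic energy at M06-2X/6-31G(d)//B3LYP-D3(BJ)/def2-SVP in the gas phase. With it comes a reaction energy of -21.9 kcal/mol between the separate, relaxed molecules of the two sides, in electronic energy at M06-2X/6-31G(d)//B3LYP-D3(BJ)/def2-SVP in the gas phase. In electronic energy in the gas phase, the change from B3LYP-D3(BJ)/def2-SVP to M06-2X/6-31G(d)//B3LYP-D3(BJ)/def2-SVP raises the barrier, counted from the separated molecules, by 1.7 kcal/mol.

And with the other basis set, M06-2X/6-311+G(d,p)? You read an 11.7 kcal/mol barrier above the separated molecules, in electronic energy at M06-2X/6-311+G(d,p)//B3LYP-D3(BJ)/def2-SVP in the gas phase. Alongside stands a reaction energy of -17.2 kcal/mol between the separate, relaxed molecules of the two sides, in electronic energy at M06-2X/6-311+G(d,p)//B3LYP-D3(BJ)/def2-SVP in the gas phase. In electronic energy in the gas phase, the change from B3LYP-D3(BJ)/def2-SVP to M06-2X/6-311+G(d,p)//B3LYP-D3(BJ)/def2-SVP raises the barrier, counted from the separated molecules, by 4.9 kcal/mol.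

The final level for you is ωB97M-V/def2-TZVP. Its answer to the first question is a 12.4 kcal/mol barrier above the separated molecules, in electronic energy at ωB97M-V/def2-TZVP//B3LYP-D3(BJ)/def2-SVP in the gas phase. For the two sides you have a reaction energy of -16.8 kcal/mol between the separate, relaxed molecules of the two sides, in electronic energy at ωB97M-V/def2-TZVP//B3LYP-D3(BJ)/def2-SVP in the gas phase. In electronic energy in the gas phase, the change from B3LYP-D3(BJ)/def2-SVP to ωB97M-V/def2-TZVP//B3LYP-D3(BJ)/def2-SVP raises the barrier, counted from the separated molecules, by 5.6 kcal/mol.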